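In the reactant of `COB(OC)[C@@H]1C[C@@:8]2(C)[N:5]=[N:3][C@@H:7]1[N:9]=[N:2]2>>COB(OC)[C@@H]1C[C:8](C)=[N:5][N:3]=[CH:7]1.[N:9]#[N:2]`, a methyl group sits on C8 and a hydrogen on C7, a dimethoxyboryl group stands on the ring carbon next to C7, and a methylene group lies next to C8. The step drawn here, read from left to right, is a retro-Diels-Alder loss of dinitrogen from the bicyclic adduct of an azine and an alkene. C7 and C8 are the two bridgeheads of `COB(OC)[C@@H]1C[C@:8]2(C)[N:2]=[N:9][C@H:7]1[N:3]=[N:5]2`, and three two-atom bridges join them: N3-N5 and N2-N9, each drawn as a double bond, and the two-carbon bridge that carries the boron. Each of the three rings in the drawing has six members. C8 bears N2 and N5, and C7 bears N3 and N9. Two bonds break, C8-N2 and N9-C7. This releases N2 and N9 as `[N:9]#[N:2]`, in which N2-N9 is a triple bond. What remains is the monocyclic `COB(OC)[C@H]1[CH:7]=[N:3][N:5]=[C:8](C)C1`: C8-N5 rises to a double bond, C7-N3 rises to a double bond and N3-N5 drops to a single bond, and C8 now bears its methyl group on one carbon-nitrogen double bond and C7 its hydrogen on the other. Gas phase, electronic energies, barriers from the reactant at its lowest located minimum; the geometries come from B3LYP-D3(BJ)/def2-SVP. From B3LYP/def2-SVP to B3LYP-D3(BJ)/def2-SVP this step's barrier goes from 10.0 kcal/mol to 10.2 kcal/mol: by +0.2 kcal/mol. Of its class 376 steps are computed alike: for them that move has a median of +0.3 kcal/mol, and eight of ten lie between +0.1 kcal/mol and +0.6 kcal/mol: this step lies inside that span. The class's median move is small, +0.3 kcal/mol, so it is the allowance that counts; for a next step computed alike expect the barrier at B3LYP-D3(BJ)/def2-SVP within 0.3 kcal/mol of its barrier at B3LYP/def2-SVP plus the class's median: eight of ten or more of the counted steps lay inside. Taken as it is, this step's barrier at B3LYP/def2-SVP misses the one at B3LYP-D3(BJ)/def2-SVP by 0.2 kcal/mol; adding the median gives 10.3 kcal/mol and leaves 0.1 kcal/mol: within the allowance. The 376 steps counted do not include this step.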